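Start at the reactant end of the path, with the sulfolene itself: `C[C@H:4]1[CH:2]=[C:9](c2ccncc2)[CH2:5][S:7]1(=O)=O`. The ring has five atoms, one of them sulfur. Read round it: S7 carries its two oxygens and is bonded to both C4 and C5, C4 is a stereocentre with a methyl group on it, C2 carries one hydrogen and is double-bonded to C9, C9 holds the pyridyl ring, and C5 is a plain methylene that closes back to sulfur.

Across the arrow, the whole reaction looks like this: `C[C@H:4]1[CH:2]=[C:9](c2ccncc2)[CH2:5][S:7]1(=O)=O>>C/[CH:4]=[CH:2]\[C:9](c1ccncc1)=[CH2:5].O=[S:7]=O`. The step drawn here, read from left to right, is a cheletropic loss of sulfur dioxide from a 3-sulfolene to a diene.

Set the two sides next to each other and the bookkeeping is plain. C4-S7 breaks and C5-S7 breaks, so the ring opens and sulfur leaves with both its oxygens. C4-C2 rises to a double bond, C9-C5 rises to a double bond, and C2-C9 drops to a single bond. What remains is an open chain of four carbons, C4, C2, C9 and C5, with the methyl group on one end, the pyridyl ring on C9 and a methylene at the other end. The stereocentre at C4 is gone, and the new double bond there is drawn with the methyl group and C9 on the same side. No bond of the pyridyl ring is on the list of changes, and neither is any sulfur-oxygen bond.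

Anyone planning around this step wants plain answers from the calculation. How high is the climb, and where on the path does the top lie? Does the path run straight through, or does it stop at an intermediate on the way? And the two bonds to sulfur: do they go together, or one after the other?

The energies need a footing. Energies are given in electronic energy at B3LYP-D3(BJ)/def2-SVP in the gas phase, unless something else is named, and a barrier is counted from the minimum at the reactant end of the path. The bond orders are of Wiberg's kind, in the IAO basis and the charges are IAO charges.

On the climb, the place to look is S7 and the two carbons bonded to it, C4 and C5. 26% into the stretch of the path in which the bonds change, the electronic energy at B3LYP-D3(BJ)/def2-SVP in the gas phase stands at 15.5 kcal/mol above the minimum at the reactant end of the path; C4-S7 is 2.17 Å long (bond order 0.52), C5-S7 is 1.94 Å long (0.66).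

Next, keep going until the energy stops climbing, and look for the top. The transition state comes at 55% of the stretch of the path in which the bonds change, and judged by how far the bond changes have come, the transition state is central. For the height of that top, the calculation gives a barrier in electronic energy above the minimum at the reactant end of the path at B3LYP-D3(BJ)/def2-SVP in the gas phase that comes to 23.4 kcal/mol, and beside it stands a barrier in electronic energy above the minimum at the reactant end of the path at ωB97M-V/def2-TZVP//B3LYP-D3(BJ)/def2-SVP in the gas phase that comes to 37.4 kcal/mol.

Back to the question of an intermediate: the path runs in one stage.

That leaves the pair of bonds to sulfur. On that pair, C4-S7 is further along than C5-S7 at the transition state. Counted along the path, C4-S7 is half changed at 42% of the stretch of the path in which the bonds change, and C5-S7 is half changed at 57% of that stretch.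

Past the top, stay with the same two bonds and read how much bond order each one still has. 76% into the stretch of the path in which the bonds change, the electronic energy at B3LYP-D3(BJ)/def2-SVP in the gas phase stands at 19.4 kcal/mol above the minimum at the reactant end of the path; C4-S7 is 2.69 Å long (bond order 0.10), C5-S7 is 2.44 Å long (0.20). At 76% of that stretch the path is not yet at its end: the energy there lies 17.4 kcal/mol above the minimum at the product end of the path. The step comes out with a reaction energy in electronic energy between the minima at the two ends of the path at B3LYP-D3(BJ)/def2-SVP in the gas phase that comes to 2.0 kcal/mol. With the geometries unchanged, a better level, ωB97M-V/def2-TZVP, gives this step a reaction energy of +14.2 kcal/mol.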